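Two bonds to make and two to break in `[H]/[N:3]=[CH:6]\NC.C[C:4]1([NH2:1])C[CH2:7]1>>[H]/[N:1]=[C:4](\C)C[CH2:7][CH:6](NC)[NH2:3]`: C7-C6 and H1-N3 form, C4-C7 and N1-H1 break. What is called its class here: steps of two public data sets, computed anew, whose bonds form, break and change in order between the same elements and in the same pattern as this one's. Now the two molecules, one at a time. `[H]/[N:3]=[CH:6]\NC` is a formamidine: C6 carries one hydrogen, a double bond to N3 and a single bond to a nitrogen that bears a methyl group and a hydrogen. N3 carries one hydrogen of its own. `C[C:4]1([NH2:1])C[CH2:7]1` is a cyclopropane with an amino group on it, a three-membered ring made of C4, C7 and one further methylene carbon. C4 is the quaternary ring carbon: it bears a methyl group and the amino nitrogen N1, and N1 bears H1 and another hydrogen. C7 is a ring methylene. Note for later: C4-C7 breaks, so the three-membered ring opens, and the other two ring bonds stay. C7 is then joined to C6 through the new bond C7-C6. H1 goes across from N1 to N3 in the same step. C4-N1 rises to a double bond, and C6-N3 drops to a single bond. At the saddle point the reacting atoms C4, C7, C6, N3, H1 and N1 form a ring of six atoms. The product `[H]/[N:1]=[C:4](\C)C[CH2:7][CH:6]([NH2:3])NC` is an open chain: an imine at C4, which keeps its methyl group, with one hydrogen left on N1, and at the other end C6 bearing one hydrogen, the methylamino nitrogen and N3, which now carries two hydrogens. Geometries from B3LYP-D3(BJ)/def2-SVP; on them electronic energies in the gas phase, barriers from the separated molecules. 47.9 kcal/mol at B3LYP/def2-SVP, 41.4 kcal/mol at B3LYP-D3(BJ)/def2-SVP: this step's barrier moves by -6.5 kcal/mol between the two. Of its class 88 steps are computed alike: for them that move has a median of -7.2 kcal/mol, and eight of ten lie between -8.4 kcal/mol and -5.7 kcal/mol: this step lies inside that span. A next step of this class computed alike: its barrier at B3LYP/def2-SVP plus the class's median, give or take 1.5 kcal/mol, is what to expect at B3LYP-D3(BJ)/def2-SVP: it held in eight of ten or more of these steps. This step's own sum, 40.7 kcal/mol, misses its barrier at B3LYP-D3(BJ)/def2-SVP by 0.7 kcal/mol: within the allowance; with nothing added the two barriers lie 6.5 kcal/mol apart; this step is itself among the 88 steps counted.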